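`C[C:7](=[O:6])[N-:4][N+:3]#[C:1]c1cccc(F)c1`

A methyl group and the carbonyl oxygen O6 sit on C7, and a phenyl ring with a fluorine in the meta position sits on C1, in the reaction `C[C:7](=[O:6])[N-:4][N+:3]#[C:1]c1cccc(F)c1>>C[c:7]1[o:6][c:1](-c2cccc(F)c2)[n:3][n:4]1`. As drawn, from left to right, this step is a ring closure of an N-acyl nitrile imine to a 1,3,4-oxadiazole. The reactant is an open chain of five atoms, running O6, C7, N4, N3, C1, with the two substituents at C7 and C1 as its only carbon branches. C7 is double-bonded to O6 and single-bonded to N4, and with its methyl group it forms an acetyl group on that nitrogen. N4 bears a formal negative charge and is bonded to C7 and N3. N3 bears a formal positive charge and is triple-bonded to C1. C1 is bonded to N3 and to the fluorophenyl ring. The fluorine stands two ring bonds away from the ring carbon attached to C1. None of the five chain atoms carries a hydrogen, and the whole species is neutral, its two formal charges standing on adjacent nitrogens. O6 and C1 are the two ends of the chain. The new bond C1-O6 joins these ends, so the chain closes to a ring. In the same step C7-O6 drops to a single bond, C1-N3 drops to a double bond, and N4-C7 rises to a double bond. The product `C[c:7]1[n:4][n:3][c:1](-c2cccc(F)c2)[o:6]1` holds a five-membered ring of one oxygen, two nitrogens and two carbons. Both nitrogens are now neutral, O6 bridges C1 and C7, C7 bears the methyl group, and C1 bears the fluorophenyl ring. Barriers from the reactant at its lowest located minimum, in electronic energy, in the gas phase, on geometries optimised at B3LYP-D3(BJ)/def2-SVP. Between B3LYP-D3(BJ)/def2-SVP and B3LYP-D3(BJ)/def2-TZVP this step's barrier moves by -0.2 kcal/mol: from 6.0 kcal/mol to 5.8 kcal/mol. That move has a median of -0.2 kcal/mol in its class (97 steps computed alike) and runs from -0.9 kcal/mol to -0.1 kcal/mol in eight of ten: this step lies inside that span. Between B3LYP-D3(BJ)/def2-SVP and B3LYP-D3(BJ)/def2-TZVP the class's median move is small, -0.2 kcal/mol: on a next step of this class computed alike it is the allowance that counts: 0.7 kcal/mol around the barrier at B3LYP-D3(BJ)/def2-SVP with the median added, as in eight of ten or more of these steps. For this step too the sum came within the allowance: 5.8 kcal/mol, 0.0 kcal/mol from its barrier at B3LYP-D3(BJ)/def2-TZVP; without the median added the miss is 0.2 kcal/mol; this step is itself among the 97 steps counted.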